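Which bonds have to be made, and which have to change, in `C[C:4]#[N+:9][S-:7].CS[CH:5]=[CH2:2]>>CS[C@H:5]1[C:4](C)=[N:9][S:7][CH2:2]1`?

Two bonds have to be made, C4-C5 and S7-C2, and two existing bonds change their order, C4-N9 and C5-C2. As drawn, from left to right, this step is a 1,3-dipolar cycloaddition of a nitrile sulfide to an alkene.

Start with the nitrile sulfide, `C[C:4]#[N+:9][S-:7]`. Its reacting atoms form a chain: C4 is triple-bonded to N9, and N9 is singly bonded to S7. As drawn, N9 carries the positive formal charge, and S7, at the end of the chain, carries the negative one. The one substituent on the chain is a methyl group on C4.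

The alkene, `[CH2:2]=[CH:5]SC`, is methyl vinyl sulfide. Its double bond joins C5 and C2. C5 bears one hydrogen and a methylthio group, attached through its sulfur. C2 is a methylene end with two hydrogens.

Now pair the ends as the reaction is drawn. C4, the carbon end of the chain, bonds to C5, the alkene carbon with the methylthio group. S7, the sulfur end of the chain, bonds to C2, the methylene end. C4-N9 drops to a double bond, and C5-C2 drops to a single bond. No atom leaves either molecule, and the two reactants give one product.

That product, `CS[C@@H:5]1[CH2:2][S:7][N:9]=[C:4]1C`, is a five-membered ring of C5, C4, N9, S7 and C2, neutral at every atom. C4 bears the methyl group and a double bond to N9, and S7 is bonded to N9 and C2. C5 bears the methylthio group and a hydrogen, and it is a stereocentre, drawn as a single configuration.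

Both barriers are electronic energies in the gas phase, counted from the separated molecules, on geometries from B3LYP-D3(BJ)/def2-SVP. From B3LYP/def2-SVP to B3LYP-D3(BJ)/def2-SVP this step's barrier goes from 14.9 kcal/mol to 5.8 kcal/mol: by -9.1 kcal/mol. For that change the class's median is -9.6 kcal/mol over 453 steps computed alike; eight of ten lie between -11.5 kcal/mol and -7.5 kcal/mol; this step lies inside that span. What to allow for on a next step of this class computed alike: 2.1 kcal/mol around the barrier at B3LYP/def2-SVP with the class's median added, as in eight of ten or more of these steps. Tried on this step: 5.3 kcal/mol expected, 5.8 kcal/mol found at B3LYP-D3(BJ)/def2-SVP: off by 0.5 kcal/mol, inside the allowance.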